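Four bonds are at stake in `CC(=O)N[c:5]1nc[cH:4][n:6][n:8]1.Fc1ccc([C:1]#[CH:2])cc1>>CC(=O)N[c:5]1nc[cH:4][c:1](-c2ccc(F)cc2)[cH:2]1.[N:6]#[N:8]`: C5-C2 and C4-C1 form, C5-N8 and N6-C4 break. What does that do to the structures? The six-membered ring of `CC(=O)N[c:5]1nc[cH:4][n:6][n:8]1` holds three nitrogens, N6 and N8 side by side, and carries the acetylamino group on C5. The alkyne `[CH:2]#[C:1]c1ccc(F)cc1` brings C1, which bears the fluorophenyl ring, and C2, which bears a hydrogen. Once N6 and N8 have left the ring as `N#N`, C1 and C2 stand in their place in `CC(=O)Nc1cc(-c2ccc(F)cc2)ccn1`, a six-membered ring with one nitrogen.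

The saddle point and the minima on both sides were optimised at B3LYP-D3(BJ)/def2-SVP, and every other level is a single point on those geometries. The step drawn here, read from left to right, is a Diels-Alder reaction of a triazine or pyridazine with an alkyne in which dinitrogen leaves in the same kinetic step. From the saddle point the path followed at this level leads down to the aromatic ring and dinitrogen and passes the bicyclic adduct's geometry without stopping at a minimum.

A sceptic now has to ask two things: how high is the saddle point, and how far does that number differ from level to level? The level here is B3LYP-D3(BJ)/def2-SVP in the gas phase and the kind of energy electronic energy, save where another is named; a barrier is measured from the separated molecules. On that footing the calculation finds a 22.9 kcal/mol barrier at B3LYP-D3(BJ)/def2-SVP in the gas phase, in electronic energy, above the separated molecules. Between the two sides lies a -98.7 kcal/mol reaction energy at B3LYP-D3(BJ)/def2-SVP in the gas phase, in electronic energy, between the separate, relaxed molecules of the two sides.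

Is the barrier tied to its basis set? A single point that swaps only the basis set delivers a 25.9 kcal/mol barrier at B3LYP-D3(BJ)/def2-TZVP//B3LYP-D3(BJ)/def2-SVP in the gas phase, in electronic energy, above the separated molecules. Beside it stands a -98.5 kcal/mol reaction energy at B3LYP-D3(BJ)/def2-TZVP//B3LYP-D3(BJ)/def2-SVP in the gas phase, in electronic energy, between the separate, relaxed molecules of the two sides. In electronic energy in the gas phase, the change from B3LYP-D3(BJ)/def2-SVP to B3LYP-D3(BJ)/def2-TZVP//B3LYP-D3(BJ)/def2-SVP raises the barrier, counted from the separated molecules, by 3.0 kcal/mol.

What of a level that carries another basis set and leaves out the dispersion term? On those geometries the calculation returns a 31.4 kcal/mol barrier at B3LYP/6-31G(d)//B3LYP-D3(BJ)/def2-SVP in the gas phase, in electronic energy, above the separated molecules. Its counterpart for the two sides is a -95.8 kcal/mol reaction energy at B3LYP/6-31G(d)//B3LYP-D3(BJ)/def2-SVP in the gas phase, in electronic energy, between the separate, relaxed molecules of the two sides. In electronic energy in the gas phase, the change from B3LYP-D3(BJ)/def2-SVP to B3LYP/6-31G(d)//B3LYP-D3(BJ)/def2-SVP raises the barrier, counted from the separated molecules, by 8.5 kcal/mol.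

What does a different functional give on the basis set of the first single point? The calculation arrives at a 21.6 kcal/mol barrier at PBE0-D3(BJ)/def2-TZVP//B3LYP-D3(BJ)/def2-SVP in the gas phase, in electronic energy, above the separated molecules. For the whole reaction it has a -99.5 kcal/mol reaction energy at PBE0-D3(BJ)/def2-TZVP//B3LYP-D3(BJ)/def2-SVP in the gas phase, in electronic energy, between the separate, relaxed molecules of the two sides. In electronic energy in the gas phase, the change from B3LYP-D3(BJ)/def2-SVP to PBE0-D3(BJ)/def2-TZVP//B3LYP-D3(BJ)/def2-SVP lowers the barrier, counted from the separated molecules, by 1.3 kcal/mol.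

Two single points remain, both with one further functional, each on its own basis set. The first brings a 28.6 kcal/mol barrier at ωB97X-D/def2-TZVP//B3LYP-D3(BJ)/def2-SVP in the gas phase, in electronic energy, above the separated molecules. With it comes a -100.7 kcal/mol reaction energy at ωB97X-D/def2-TZVP//B3LYP-D3(BJ)/def2-SVP in the gas phase, in electronic energy, between the separate, relaxed molecules of the two sides. In electronic energy in the gas phase, the change from B3LYP-D3(BJ)/def2-SVP to ωB97X-D/def2-TZVP//B3LYP-D3(BJ)/def2-SVP raises the barrier, counted from the separated molecules, by 5.7 kcal/mol.

The second brings a 26.5 kcal/mol barrier at ωB97X-D/6-311+G(d,p)//B3LYP-D3(BJ)/def2-SVP in the gas phase, in electronic energy, above the separated molecules. Its partner is a -101.1 kcal/mol reaction energy at ωB97X-D/6-311+G(d,p)//B3LYP-D3(BJ)/def2-SVP in the gas phase, in electronic energy, between the separate, relaxed molecules of the two sides. In electronic energy in the gas phase, the change from B3LYP-D3(BJ)/def2-SVP to ωB97X-D/6-311+G(d,p)//B3LYP-D3(BJ)/def2-SVP raises the barrier, counted from the separated molecules, by 3.6 kcal/mol.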